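`C1COC([C:3]([S:9][CH2:7][CH:6]=[CH2:8])=[CH2:5])O1>>C1COC([C:3](=[S:9])[CH2:5][CH2:8][CH:6]=[CH2:7])O1`

`CC(C)(C)[C:3]([S:9][CH2:7][CH:6]=[CH2:8])=[CH2:5]>>CC(C)(C)[C:3](=[S:9])[CH2:5][CH2:8][CH:6]=[CH2:7]`

Taken from left to right as drawn, the one reaction is a Claisen-type [3,3]-sigmatropic rearrangement of an allyl vinyl or allyl aryl ether, sulfide or amine and so is the other.

One change between the two structures: the group on C3. The 1,3-dioxolan-2-yl member carries a ring of five atoms there, three carbons and two oxygens, bound to C3 through the carbon that stands between the two oxygens. The tert-butyl member carries a carbon bearing three methyl groups at that spot. From here on the drawing reads alike for both members. Left-hand side: a sulfide with S9 between C3 and C7, plus two carbon-carbon double bonds, one from C3 to the methylene C5 and one from C6 to the methylene C8. Right-hand side: a thioketone with the thiocarbonyl carbon C3 at one end of a chain running C5, C8, C6, C7, and C7 is now a terminal methylene. New on the right: C5-C8 forms. Gone from the left: S9-C7 breaks. C3-S9 rises to a double bond, and so does C7-C6. C5-C3 drops to a single bond, and so does C6-C8. Position of the changed group: bound directly to C3 on both sides, which makes it a substituent on an atom whose bonds change.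

Neither the level nor the medium changes: each number is a reaction energy at B3LYP-D3(BJ)/def2-SVP in the gas phase; lower means further towards the negative; at 1.0 kcal/mol or less apart, two reaction energies are too close to call; both reaction energies are defined alike: the difference between the reactant and the product, each at its lowest located minimum, with the left-hand side subtracted; the same structures, optimised at B3LYP-D3(BJ)/def2-SVP, are used for both kinds of energy, and the harmonic frequencies come from that level; free energy is meant at 298.15 K, with each molecule as an ideal gas at 1 atm.

The reaction energies in electronic energy are -3.5 kcal/mol (the 1,3-dioxolan-2-yl member) and -6.1 kcal/mol (the tert-butyl member); the tert-butyl member's reaction energy is the lower of the two, by 2.6 kcal/mol.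

The 1,3-dioxolan-2-yl member's reaction energy in free energy amounts to -3.6 kcal/mol, the tert-butyl member's to -4.7 kcal/mol: a difference of 1.1 kcal/mol, and the tert-butyl member lies lower.

Subtracting the 1,3-dioxolan-2-yl member's reaction energy from the tert-butyl member's gives the energy of a formal exchange: the tert-butyl member's reaction forwards, the 1,3-dioxolan-2-yl member's backwards.

Between electronic energy and free energy the shifts in reaction energy are -0.1 kcal/mol for the 1,3-dioxolan-2-yl member, +1.4 kcal/mol for the tert-butyl member; the difference was -2.6 kcal/mol and becomes -1.1 kcal/mol: a change of 1.5 kcal/mol.

In this class, where 1,477 pairs of 1,515 reactions are counted, by size, reaction energies shift by 0.7 kcal/mol in the median and differences change by 0.6 kcal/mol; eight in ten differences change by no more than 1.2 kcal/mol; of 1,083 pairs with a lower member in electronic energy, that member is still the lower in free energy in 939, the other one in none, and the call is too close in 144; this pair is part of that count.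

Looking ahead to the next pair of this class, the difference in electronic energy serves as the estimate in free energy, to within 1.2 kcal/mol eight times out of ten; in 939 of the 1,083 ranked pairs the lower member stays the same; one reaction energy alone shifts by 0.7 kcal/mol in the median, more than the 0.6 kcal/mol of a difference but short of double; the counts compare one setting with the other and give no verdict on the harmonic treatment.

In this pair the difference changes by 1.5 kcal/mol, outside the rule's 1.2 kcal/mol; the tert-butyl member stays the lower member, in electronic energy and in free energy.

How often such an estimate holds was counted on some computed cases of the class; for further cases it may hold less often.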